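`C[c:6]1[cH:4]cn[nH:3]1`

What has to change for this step to happen at all? C4-H4 breaks and C6-H4 forms: H4 leaves the ring carbon C4 and settles on its neighbour C6, the carbon that bears the methyl group and is bonded to N3. The starting molecule is `C[c:6]1[cH:4]cn[nH:3]1`, a five-membered ring with two adjacent nitrogen atoms. What comes out is `C[C@H:6]1[C+:4]=C[N-][NH:3]1`, drawn with a positive formal charge on C4 and a negative one on the nitrogen next to N3, while C6 now carries four single bonds. At the saddle point C4, C6 and H4 make up a three-membered ring, and N3 stands outside it.

A structure drawn with separated charges prompts two questions. How high is the barrier, and how does the answer depend on the level at which it is evaluated? A convention must come before any energy: what follows is electronic energy at B3LYP-D3(BJ)/def2-SVP in the gas phase wherever nothing else is named, with each barrier counted from the minimum at the reactant end of the path. All stationary points were optimised at B3LYP-D3(BJ)/def2-SVP, and the other levels are single points on them.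

What does the geometry's own level say? For the migration of H4 the calculation finds a barrier of 83.0 kcal/mol in electronic energy above the minimum at the reactant end of the path at B3LYP-D3(BJ)/def2-SVP in the gas phase. Where does the product end of the path lie? There the result is a reaction energy of 79.8 kcal/mol in electronic energy between the minima at the two ends of the path at B3LYP-D3(BJ)/def2-SVP in the gas phase.

What does the next level make of the same saddle point? The single points yield a barrier of 82.4 kcal/mol in electronic energy above the minimum at the reactant end of the path at M06-2X/def2-TZVP//B3LYP-D3(BJ)/def2-SVP in the gas phase. For the product end they yield a reaction energy of 80.8 kcal/mol in electronic energy between the minima at the two ends of the path at M06-2X/def2-TZVP//B3LYP-D3(BJ)/def2-SVP in the gas phase. As for the difference, going from B3LYP-D3(BJ)/def2-SVP to M06-2X/def2-TZVP//B3LYP-D3(BJ)/def2-SVP, in electronic energy in the gas phase, moves the barrier, counted from the minimum at the reactant end of the path, by 0.5 kcal/mol, which counts as about the same.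

One level remains to be asked. Here the step has a barrier of 79.9 kcal/mol in electronic energy above the minimum at the reactant end of the path at ωB97M-V/def2-TZVP//B3LYP-D3(BJ)/def2-SVP in the gas phase, and the two ends of the path are separated by a reaction energy of 77.9 kcal/mol in electronic energy between the minima at the two ends of the path at ωB97M-V/def2-TZVP//B3LYP-D3(BJ)/def2-SVP in the gas phase. Set against the starting level, going from B3LYP-D3(BJ)/def2-SVP to ωB97M-V/def2-TZVP//B3LYP-D3(BJ)/def2-SVP, in electronic energy in the gas phase, lowers the barrier, counted from the minimum at the reactant end of the path, by 3.1 kcal/mol.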